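The bonds to make and break come from the labels in `[BH3-:3][NH3+:6].N#CC/[N:8]=[CH:4]/c1ccccc1>>[BH2:3][NH2:6].N#CC[NH:8][CH2:4]c1ccccc1`. As drawn, from left to right, this step is a transfer of two hydrogens from an amine borane to an imine. H6-N8 and H3-C4 form, while H6-N6 and B3-H3 break. C4-N8 drops to a single bond. On the left, the amine borane has B3 bonded to N6: B3 carries three hydrogens, H3 among them, and a formal minus charge, and N6 carries three hydrogens, H6 among them, and a formal plus charge. The imine has its double bond between C4 and N8. C4 carries one hydrogen and a phenyl ring. N8 carries no hydrogen, and its other substituent is a methylene bearing a cyano group. On the right, B3 and N6 have two hydrogens each, and neither has a formal charge. The other product is an amine: N8 holds the former H6, C4 and that cyano-bearing methylene, and C4 is now a methylene between N8 and the phenyl ring. Each barrier stands above the separated molecules; barriers are told in electronic energy, at B3LYP-D3(BJ)/def2-SVP; a solvent model enters by single points alone, on the geometries optimised in the gas phase. For this step the calculation gives a barrier of 4.4 kcal/mol in the gas phase and of 10.8 kcal/mol in a conductor-like polarizable continuum model of toluene, a shift of +6.4 kcal/mol with the change of medium. With 117 steps of this class counted, the median of the shifts is +5.2 kcal/mol, and +3.7 kcal/mol to +6.1 kcal/mol is the span of eight in ten; this step belongs to those counted and lies above that span. When a further step of the class is taken up, the estimate of the barrier in the conductor-like model of toluene is the value in the gas phase plus 5.2 kcal/mol, plus or minus 1.5 kcal/mol, the span's greatest distance from the median; no error of a continuum model is in that margin, only the spread of the shift. Worked through for this step, 4.4 kcal/mol plus 5.2 kcal/mol equals 9.6 kcal/mol; computed in the conductor-like model of toluene, the barrier is 10.8 kcal/mol; the two lie 1.2 kcal/mol apart, inside the margin; with nothing added the gap would be 6.4 kcal/mol; a step past the span's end nearer the median may still be inside the margin, which goes by the longer side. This step's gas-phase barrier is better taken from ωB97M-V/def2-TZVP, which on the same geometries gives 11.4 kcal/mol.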